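What sits on the reacting atoms in `[CH:1]#[N+:5][CH2-:9].FC(F)(F)[C:2]1=[CH:7]CCCC1>>FC(F)(F)[C@:2]12CCCC[C@H:7]1[CH2:9][N:5]=[CH:1]2`? On the ring partner, C2 carries the trifluoromethyl group and belongs to the six-membered ring. Its neighbour C7 stands in that ring too and carries one hydrogen. On the open-chain partner, C1 is an end carbon with one hydrogen, C9 is a methylene end with a formal negative charge, and N5 between them bears a formal positive charge.

Which bonds must change? C1-C2 forms, C9-C7 forms, C1-N5 drops from a triple to a double bond, and C2-C7 drops to a single bond. On the right of the drawing, C1, C2, C7, C9 and N5 make a five-membered ring, fused to the six-membered ring along C2-C7. The step drawn here, read from left to right, is a 1,3-dipolar cycloaddition of a nitrile ylide to an alkene.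

Nothing in the drawing gives a height. Two things have to be known: how high is the barrier, and how much does the number depend on the level that delivers it? The level behind the structures has to be named as well. The saddle point and the minima on both sides were optimised at B3LYP-D3(BJ)/def2-SVP, and every other level here is a single point on those structures.

The setting, unless another is named: electronic energy, B3LYP-D3(BJ)/def2-SVP, the gas phase, with a barrier measured from the separated molecules. For the barrier, the calculation finds a barrier of 5.6 kcal/mol in electronic energy above the separated molecules at B3LYP-D3(BJ)/def2-SVP in the gas phase. What does a single point at another level give? The first brings a barrier of 12.6 kcal/mol in electronic energy above the separated molecules at B3LYP/6-31G(d)//B3LYP-D3(BJ)/def2-SVP in the gas phase. The second brings a barrier of 8.0 kcal/mol in electronic energy above the separated molecules at ωB97X-D/def2-SVP//B3LYP-D3(BJ)/def2-SVP in the gas phase.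

A sceptic also wants the energy between the two ends of the step, level by level. What lies between the two sides? The calculation arrives at a reaction energy that comes to -68.5 kcal/mol in electronic energy between the separate, relaxed molecules of the two sides at B3LYP-D3(BJ)/def2-SVP in the gas phase. The first single point yields a reaction energy that comes to -62.9 kcal/mol in electronic energy between the separate, relaxed molecules of the two sides at B3LYP/6-31G(d)//B3LYP-D3(BJ)/def2-SVP in the gas phase. The second yields a reaction energy that comes to -77.8 kcal/mol in electronic energy between the separate, relaxed molecules of the two sides at ωB97X-D/def2-SVP//B3LYP-D3(BJ)/def2-SVP in the gas phase.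

Back to the barrier, with one last question: how large is the step from the level of the geometry to each of the others? Going from B3LYP-D3(BJ)/def2-SVP to B3LYP/6-31G(d)//B3LYP-D3(BJ)/def2-SVP, in electronic energy in the gas phase, raises the barrier, counted from the separated molecules, by 7.0 kcal/mol. For the other single point, going from B3LYP-D3(BJ)/def2-SVP to ωB97X-D/def2-SVP//B3LYP-D3(BJ)/def2-SVP, in electronic energy in the gas phase, raises the barrier, counted from the separated molecules, by 2.4 kcal/mol.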